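In `FC(F)(F)[C:3]([CH:2]=[CH2:9])=[O:5]` the trifluoromethyl group sits directly on the carbonyl carbon C3, which also bears the oxygen O5 and the vinyl carbon C2. C2 carries one hydrogen, and its neighbour C9 is an unsubstituted methylene end. The other molecule, `C1C[CH:6]=[CH:8]1`, is cyclobutene: a four-membered carbon ring in which C6 and C8 are joined by the double bond, each with one hydrogen, and the two remaining ring atoms are methylene groups. The reaction as drawn is `FC(F)(F)[C:3]([CH:2]=[CH2:9])=[O:5].C1C[CH:6]=[CH:8]1>>FC(F)(F)[C:3]1=[CH:2][CH2:9][C@@H:8]2CC[C@@H:6]2[O:5]1`. As drawn, from left to right, this step is a hetero-Diels-Alder reaction of a heterodiene with an alkene. The heterodiene is the chain O5, C3, C2, C9 of the ketone, with the trifluoromethyl group on one of its inner atoms; the alkene is the pair C6 and C8 of the ring. Two bonds form, each between an end of the chain and one alkene carbon: C9-C8 forms between the methylene end and the ring carbon C8, and O5-C6 forms between the oxygen and the ring carbon C6. Within the chain, C3-O5 drops to a single bond, C9-C2 drops to a single bond, and C2-C3 rises to a double bond. In the ring, C8-C6 drops to a single bond. The product has a new six-membered ring holding O5 as its one oxygen, fused along C6-C8 to the retained four-membered ring. C3 now bears the trifluoromethyl group, O5 and the double bond to C2, C9 is a methylene group inside the new ring, and C6 and C8 each keep one hydrogen as stereocentres. Electronic energies in the gas phase, barriers from the separated molecules; both levels on geometries from B3LYP-D3(BJ)/def2-SVP. This step's barrier is 14.8 kcal/mol at M06-2X/def2-TZVP and 15.3 kcal/mol at ωB97M-V/def2-TZVP: it moves by +0.5 kcal/mol. That move has a median of +0.4 kcal/mol in its class (153 steps computed alike) and runs from 0.0 kcal/mol to +0.8 kcal/mol in eight of ten: this step lies inside that span. A small median move, +0.4 kcal/mol: on a next step of this class computed alike allow for 0.4 kcal/mol around the barrier at M06-2X/def2-TZVP with the median added: so near the sum came to the barrier at ωB97M-V/def2-TZVP in eight of ten or more of these steps. This step's own sum, 15.2 kcal/mol, misses its barrier at ωB97M-V/def2-TZVP by 0.1 kcal/mol: within the allowance.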